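The ring of atoms in which the bonds change has five members at the saddle point, and the reaction as drawn lets you pick them out: `C[N:1]=[N+:2]=[N-:8].C[C:4]1=[C:3](C)C(=O)OC1=O>>C[N:1]1[N:2]=[N:8][C@:3]2(C)C(=O)OC(=O)[C@:4]12C`. The step drawn here, read from left to right, is a 1,3-dipolar cycloaddition of an azide to an alkene.

Start on the left with methyl azide, `C[N:1]=[N+:2]=[N-:8]`. Its three nitrogens make a chain, N1, N2, N8. N1 carries the methyl group, N2 in the middle carries the formal plus charge, and N8 at the far end carries the formal minus charge and no substituent. The partner is dimethylmaleic anhydride, `C[C:4]1=[C:3](C)C(=O)OC1=O`, a five-membered ring of C3, C4, two carbonyl carbons and one ring oxygen. Its carbon-carbon double bond is C4-C3, and this is the part of the molecule the azide meets.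

Look at what stands on those two carbons. C3 bears a methyl group and is bonded to a carbonyl carbon. C4 bears a methyl group and is bonded to the other carbonyl carbon. Neither alkene carbon carries a hydrogen, and the two carbonyl carbons are linked through the ring oxygen. The substitution on C3 and C4 is the same as drawn; the azide is what tells the two carbons apart, with N1 and its methyl group going to C4 and the bare N8 going to C3.

Now the bonds. Two new bonds appear between the partners: N1-C4 forms, and N8-C3 forms. C4-C3 drops to a single bond, and N1-N2 drops to a single bond. N2-N8 is drawn as a double bond on both sides of the arrow. The formal charges on N2 and N8 are gone in the product, `C[N:1]1[N:2]=[N:8][C@:3]2(C)C(=O)OC(=O)[C@:4]12C`. That product has two five-membered rings sharing the bond between C3 and C4: the new one of N1, N2, N8, C3 and C4, and the anhydride ring. Both C3 and C4 now carry four groups other than hydrogen: a nitrogen, a methyl group, a carbonyl carbon and each other. The carbonyl groups, the ring oxygen and the methyl groups are drawn the same on both sides.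

Counted from the complex of the two partners, the energies are electronic, at B3LYP-D3(BJ)/def2-SVP in the gas phase; how far a bond has come is measured by the share made of its change in Wiberg bond order from end to end of the path. The barrier comes to 20.8 kcal/mol, the reaction energy to -11.3 kcal/mol. The saddle point has N1-C4 at 2.05 Å (bond order 0.37) and N8-C3 at 2.13 Å (bond order 0.36). 39%: so far, on the mean, the two forming bonds have come at the saddle point; over 434 steps of the class, computed alike, the median is 35%, and the middle eight tenths run from 26% to 39%: this step lies at the upper edge of that span. Up to a reaction energy of -21.0 kcal/mol, their median, these steps make up the more downhill half, with saddle points at a median of 34%; the other half at 37%: in this class the bonds have come less far at the saddle points of the more downhill steps; this step is of the less downhill half. Beside two other classes computed alike, from the most downhill on, each with its median reaction energy and the median of how far the bonds have come at its saddle points: a 1,3-dipolar cycloaddition of a nitrile oxide to an alkene, 1,461 steps: -34.6 kcal/mol, 26%; this step's class, 434 steps: -21.0 kcal/mol, 35%; a [2+2] cycloreversion of a beta-lactone to a ketene and a carbonyl compound, 143 steps: +25.4 kcal/mol, 62%. At the more reliable ωB97M-V/def2-TZVP the median reaction energy for the 1,3-dipolar cycloaddition of a nitrile oxide to an alkene would be about -45 kcal/mol in place of -34.6 kcal/mol.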